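Let us put on the board what the forecaster could see, and what it could not. It had the two drawn structures, `CNC(=O)/[CH:7]=[CH:2]/[O:8][CH2:1][CH:4]=[CH2:6]` and `CNC(=O)[C@@H:7]([CH2:6][CH:4]=[CH2:1])[CH:2]=[O:8]`, the list of bonds that change, the level and the medium. It saw no energy, no distance and no bond order of the calculation.

We read the drawing ourselves to begin with. The atoms C7, C2, O8, C1, C4 and C6 follow one another in a chain. C7-C6 forms. O8-C1 breaks. C2-O8 rises to a double bond, and C1-C4 rises to a double bond. C7-C2 drops to a single bond, and C4-C6 drops to a single bond. The methylamide group stands on C7, and C7 becomes a stereocentre in the product. At the saddle point the reacting atoms make a ring of six, in the chair shape, with the amide carbonyl group s-cis to the reacting C7-C2 double bond.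

Now the reasoning from the structures alone. The forecaster pictured partial charge separation around the ring, with an enolate-like oxygen-bearing part and an allyl part that would carry cationic character. It reasoned that the amide on C7 should stabilise negative charge on the enol-type part, and that this should bring the barrier below that of an unsubstituted allyl vinyl ether. The same effect was expected to leave the new carbon-carbon bond still long and the carbon-oxygen bond already considerably stretched. The chair was thought to keep C6 aligned with C7 at no great torsional cost. In bonding progress the forecaster expected a saddle point about midway between the two ends.

We turn to the optimised saddle point, which has a single imaginary frequency of 417i cm-1. We start with the new carbon-carbon bond, and the geometry shows C7-C6 at 2.36 Å at the transition state. The forecast of 2.30 Å for C7-C6 is 0.06 Å shorter than the calculated value and counts as a hit. For the ether bond we find O8-C1 at 1.94 Å, against O8-C1 at 1.43 Å at the reactant end of the path. On that distance, the blind forecast of 1.95 Å for O8-C1 at the transition state is 0.01 Å longer than the calculated value and counts as a hit.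

Distances say only so much, and we next ask how far the bonding itself has changed. A word on definitions: bond orders are Wiberg bond orders in the IAO basis and charges are IAO charges, at B3LYP-D3(BJ)/def2-SVP. Along the new bond, C7-C6 has covered 29% of the way to its product bond order at the transition state. Along the ether bond, O8-C1 has covered 55% of the way to its product bond order. For the pair, the two forming and breaking bonds have made 42% of their change in bond order on average. As for where the saddle point lies between its two ends, the blind forecast that the transition state would be central holds: the transition state is central.

What remains on the board is the height of the climb. The convention comes before any energy: barriers are counted from the minimum at the reactant end of the path; unless something else is named they are given in free energy (low modes after Grimme, 1 M), in the gas phase, at ωB97X-D/def2-SVP//B3LYP-D3(BJ)/def2-SVP. The methods we have can be set side by side, and on the geometries optimised at B3LYP-D3(BJ)/def2-SVP, the saddle point's and those of the minima on both sides, the barrier in free energy (low modes after Grimme, 1 M) above the minimum at the reactant end of the path in the gas phase comes to 27.1 kcal/mol at B3LYP-D3(BJ)/def2-SVP, 32.5 kcal/mol at M06-2X/6-31G(d), 28.7 kcal/mol at PBE0-D3(BJ)/def2-TZVP, 32.0 kcal/mol at ωB97M-V/def2-TZVP and 33.6 kcal/mol at ωB97X-D/def2-SVP. The blind forecast of 26.0 kcal/mol for the barrier in free energy (low modes after Grimme, 1 M) above the minimum at the reactant end of the path at ωB97X-D/def2-SVP//B3LYP-D3(BJ)/def2-SVP in the gas phase lies 7.6 kcal/mol under the calculated value.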